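Exam question: starting from the structures in `c1cc([N+:3]([CH-:4][CH:6]=[CH2:9])=[CH2:1])co1>>c1cc([N:3]2[CH:4]=[CH:6][CH2:9][CH2:1]2)co1`, which bonds change, where on the path does the transition state lie, and how high is the barrier?

Start with the left-hand structure. N3 carries a formal positive charge and bears three groups: a furan ring, the methylene end C1, joined to it by a double bond, and C4. C4 carries a formal negative charge and is bonded to N3 on one side and to C6 on the other. C6 is joined by a double bond to the methylene end C9. The chain of reacting atoms therefore runs C1, N3, C4, C6, C9, with a methylene carbon at each of its two ends. The furan ring stands as drawn on both sides of the arrow, bonded to N3. On the right-hand side N3 has three single bonds, to C1, to C4 and to the furan ring, and C1 and C9 are bonded to each other. The right-hand structure holds a new five-membered ring with one nitrogen atom, and it carries no formal charges. C1-C9 is the one bond that forms. N3-C1 drops to a single bond, C6-C9 drops to a single bond, and C4-C6 rises to a double bond.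

As drawn, from left to right, this step is a 1,5-electrocyclisation of a C-vinyl azomethine ylide.

For the bonds, charges are IAO charges and bond orders are Wiberg bond orders in the IAO basis. For the energies, barriers are counted from the minimum at the reactant end of the path; unless something else is named they are given in electronic energy, in the gas phase, at B3LYP-D3(BJ)/def2-SVP.

Where does the transition state lie? The transition state lies at 34% of the stretch of the path in which the bonds change. How far has the bond change come there? Judged by how far the bond change has come at the transition state, 31% (under 40% early, over 60% late), the transition state is early; the per cent of the stretch says where it lies on the way, which is another measure. How high is the barrier that the calculation finds for this step? The step has a barrier in electronic energy above the minimum at the reactant end of the path at B3LYP-D3(BJ)/def2-SVP in the gas phase that comes to 8.5 kcal/mol. Beside it stands a barrier in electronic energy above the minimum at the reactant end of the path at ωB97M-V/def2-TZVP//B3LYP-D3(BJ)/def2-SVP in the gas phase that comes to 7.7 kcal/mol.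

Along the path the bonds change in one stage. Where on the path does the new bond reach the midpoint of its change? C1-C9 is half changed at 48% of the stretch of the path in which the bonds change. The bond to watch is C1-C9: at 51% of the stretch of the path in which the bonds change the electronic energy at B3LYP-D3(BJ)/def2-SVP in the gas phase is 5.8 kcal/mol above the minimum at the reactant end of the path, with C1-C9 at 2.30 Å (bond order 0.62). Then, staying with C1-C9, at 99% of that stretch the energy is -29.7 kcal/mol, with C1-C9 at 1.74 Å (bond order 0.96).

At 99% of that stretch the path is not yet at its end: the energy there lies 12.4 kcal/mol above the minimum at the product end of the path. The whole step has a reaction energy of -42.1 kcal/mol in electronic energy between the minima at the two ends of the path at B3LYP-D3(BJ)/def2-SVP in the gas phase.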